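In `C[SiH:8](C)[CH2:3]/[CH:6]=[CH:9]/c1ccc([N+](=O)[O-])cc1>>C[SiH:8](C)[C@@H:9](c1ccc([N+](=O)[O-])cc1)[CH:6]=[CH2:3]`, which changes first, the bond from Si8 to C3 or the bond from Si8 to C9?

As drawn, from left to right, this step is a 1,3-silyl shift of an allylsilane.

What must happen can be read off the drawing. Si8 carries two methyl groups and one hydrogen, and it is bound to C3, a methylene end. C3 is joined to C6, and C6 is double-bonded to C9, which bears the nitrophenyl ring. In the product Si8-C9 forms and Si8-C3 breaks. Within the chain, C3-C6 rises to a double bond and C6-C9 drops to a single bond.

How long are the two silicon-carbon contacts at the saddle point? The optimised structure, with a single imaginary frequency of 254i cm-1, has Si8-C9 at 2.40 Å and Si8-C3 at 2.52 Å at the transition state.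

The charges are IAO charges and the bond orders are of Wiberg's kind, in the IAO basis, at B3LYP-D3(BJ)/def2-SVP. How far has each bond come on that scale? The calculation has Si8-C9 with a bond order of 0.21 at the transition state and Si8-C3 with a bond order of 0.17. Si8-C9 has covered 24% of the way to its product bond order, while Si8-C3 has covered 83% of the way to its product bond order. Si8-C3 is further along than Si8-C9 at the transition state, and this settles the opening question: along the path Si8-C3 changes before Si8-C9.

What has happened inside the carbon chain by then? There the computed structure has C3-C6 with a bond order of 1.38 at the transition state and C6-C9 with a bond order of 1.20.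

Where does this point lie between reactant and product? On average the two forming and breaking bonds stand at 54% of their change in bond order. Accordingly, the transition state is central, and the path runs in one stage.

What happens to the charge on the two carbons that silicon bridges? The terminal carbon has -0.51 e on C3 at the reactant end of the path and -0.39 e on C3 at the transition state. The ring-bearing carbon has -0.17 e on C9 at the reactant end of the path and -0.27 e on C9 at the transition state.

How high is the climb to this structure, and where does the step end? In what comes next, energies are given in electronic energy at PBE0-D3(BJ)/def2-TZVP//B3LYP-D3(BJ)/def2-SVP in the gas phase, unless something else is named, and a barrier is counted from the reactant at its lowest located minimum. The calculation arrives at a barrier of 42.6 kcal/mol in electronic energy above the reactant at its lowest located minimum at PBE0-D3(BJ)/def2-TZVP//B3LYP-D3(BJ)/def2-SVP in the gas phase. The two ends of the step are separated by a 5.4 kcal/mol reaction energy in electronic energy between the separate, relaxed molecules of the two sides at PBE0-D3(BJ)/def2-TZVP//B3LYP-D3(BJ)/def2-SVP in the gas phase.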